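In the diene `CC(=O)O/[CH:1]=[CH:3]/[CH:6]=[CH2:4]` an acetoxy group is bonded through its oxygen to C1, one terminus of the four-carbon chain C1, C3, C6, C4, while the other terminus, C4, is an unsubstituted methylene carbon. In the second reactant `O=C[CH:7]=[CH2:5]` the formyl group sits on C7, and C5 is a methylene end. The product `CC(=O)O[C@@H:1]1[CH:3]=[CH:6][CH2:4][C@H:7](C=O)[CH2:5]1` is a six-membered carbocycle that carries the acetoxy group on C1 and the formyl group on C7. Comparing the two sides as drawn, two bonds form: C4-C7 is a new bond, and C1-C5 is a new bond. C4-C6 drops to a single bond, C3-C1 drops to a single bond, C7-C5 drops to a single bond, and C6-C3 rises to a double bond. Both substituted carbons become stereocentres in the ring.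

At the saddle point the reacting atoms form a ring of six atoms, the arrangement is endo, and the diene is s-cis. The structures of this saddle point and of the minima on both sides were optimised at B3LYP-D3(BJ)/def2-SVP, and the remaining levels are single points on those structures. How high is the barrier of this step, and by how much does the number differ when the level is changed? An energy needs its convention: the level is B3LYP-D3(BJ)/def2-SVP in the gas phase and the energies are given in electronic energy, unless something else is named; a barrier is counted from the separated molecules.

The shifts come before the barriers, starting with the same functional in the other basis set: going from B3LYP-D3(BJ)/def2-SVP to B3LYP-D3(BJ)/def2-TZVP//B3LYP-D3(BJ)/def2-SVP, in electronic energy in the gas phase, raises the barrier, counted from the separated molecules, by 4.4 kcal/mol. With the triple-zeta basis kept, going from B3LYP-D3(BJ)/def2-SVP to M06-2X/def2-TZVP//B3LYP-D3(BJ)/def2-SVP, in electronic energy in the gas phase, raises the barrier, counted from the separated molecules, by 5.7 kcal/mol. Back in the basis set of the optimisation, going from B3LYP-D3(BJ)/def2-SVP to PBE0-D3(BJ)/def2-SVP//B3LYP-D3(BJ)/def2-SVP, in electronic energy in the gas phase, lowers the barrier, counted from the separated molecules, by 1.9 kcal/mol. For the remaining level, going from B3LYP-D3(BJ)/def2-SVP to ωB97X-D/def2-SVP//B3LYP-D3(BJ)/def2-SVP, in electronic energy in the gas phase, raises the barrier, counted from the separated molecules, by 3.8 kcal/mol.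

What, then, are the barriers themselves, taken in this order of levels? The calculation finds that, keeping the structures of the saddle point and of the minima on both sides as B3LYP-D3(BJ)/def2-SVP gave them, the barrier in electronic energy above the separated molecules in the gas phase is 9.1 kcal/mol at B3LYP-D3(BJ)/def2-SVP, 13.5 kcal/mol at B3LYP-D3(BJ)/def2-TZVP, 14.8 kcal/mol at M06-2X/def2-TZVP, 7.3 kcal/mol at PBE0-D3(BJ)/def2-SVP and 13.0 kcal/mol at ωB97X-D/def2-SVP.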